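The forecaster thought first of ring size on seeing `CC[C:8](=O)[CH2:3][CH2:4]C` set beside `C[CH:4]=[CH2:3]` and `CC[CH:8]=O`. The drawn structures fix what has to change. C3-C8, the bond between the carbonyl carbon and its methylene neighbour, breaks. C4-H4 breaks as well, and C8-H4 forms, so that H4 is found on the carbonyl carbon of the aldehyde product. C3-C4 rises to a double bond in the alkene product. The reacting atoms C8, C3, C4 and H4 close a ring of four atoms at the transition state.

The forecaster reasoned that a ring this small would give poor orbital overlap between the four centres. It reasoned that a hydrogen handed from one carbon to another over so short a span should be costly, and that the neighbouring carbon-carbon bond would have to lengthen as well. The forecaster concluded that the barrier should be very high. The forecaster judged that the products would lie above the reactant in energy, and that a step of this kind should have a transition state resembling the products. C3-C8 was therefore expected to be stretched a long distance toward cleavage. H4 was expected to stand near C8, though still at a distance beyond that of a finished bond. The forecaster held that the ethyl group on C8 and the methyl group on C4 would leave the character of the step unchanged.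

The geometry of the saddle point comes next. The calculation gives 1.22 Å for C8-H4 and 1.70 Å for C4-H4 and 1.72 Å for C3-C8 at the transition state. For the two bonds to the hydrogen, C8-H4 at the transition state, 1.22 Å, is shorter than C4-H4, 1.70 Å.

Distances alone do not tell what share of its change a bond has made, and for that the bond orders are needed; by bond order is meant the Wiberg bond order in the IAO basis, by charge the IAO charge, at B3LYP-D3(BJ)/def2-SVP on the data set's geometries. The calculation gives a bond order of 0.64 for C8-H4 at the transition state and a bond order of 0.21 for C4-H4. The carbon-carbon bond of the ring that breaks has a bond order of 0.68 for C3-C8, and its neighbour has a bond order of 1.18 for C3-C4. On how far each bond to hydrogen has come: C8-H4 has made 71% of its change in bond order, and C4-H4 has made 78% of its change in bond order. For the carbon-carbon bond, C3-C8 has made 30% of its change in bond order. Set against the new bond to hydrogen, at the transition state, C8-H4 is further along than C3-C8. Set against the old one, C4-H4 is further along than C3-C8 at the transition state. Averaged over the ring, the three forming and breaking bonds have made 60% of their change in bond order on average at the transition state, and the calculation gives a synchronicity of 0.75 at the transition state. The charges in the ring are -0.33 e on C3 at the transition state and 0.25 e on C8, with 0.07 e on H4.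

The question of height remains. For what comes next, energies are given in electronic energy at B3LYP-D3/TZVP in the gas phase, unless something else is named, and a barrier is counted from the reactant as the data set optimised it on its own. The energies are the RGD1 data set's own, at B3LYP-D3/TZVP; the set assigned the saddle point to this reaction with a trained classifier and reports no path followed from it at a DFT level; bond orders and charges are ours, at B3LYP-D3(BJ)/def2-SVP on the data set's geometries. The calculation gives a 76.1 kcal/mol barrier in electronic energy at B3LYP-D3/TZVP in the gas phase (above the reactant as the data set optimised it on its own). The two sides of the step are separated by a reaction energy of 27.5 kcal/mol in electronic energy at B3LYP-D3/TZVP in the gas phase (between the molecules of the two sides, each as the data set optimised it on its own). For the back reaction, in which the aldehyde and the alkene combine, the calculation gives a reverse barrier of 48.6 kcal/mol in electronic energy at B3LYP-D3/TZVP in the gas phase (above the separate products, each as the data set optimised it on its own).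

The verdicts can now be taken item by item. On the barrier: the blind forecast of 80.0 kcal/mol for the barrier in electronic energy at B3LYP-D3/TZVP in the gas phase (above the reactant as the data set optimised it on its own) came out 3.9 kcal/mol too high. On the new bond to hydrogen: the blind forecast of 1.40 Å for C8-H4 at the transition state came out 0.18 Å too long. On the breaking carbon-carbon bond: the forecast of 2.20 Å for C3-C8 came out 0.48 Å too long. On the position of the saddle point: the blind forecast that the transition state would be late does not hold: the transition state is central.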